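For the step `CO[C+:4]([CH:7]=[CH2:2])[C:8](C(C)(C)C)=[CH2:9]>>CO[C:4]1=[C:8](C(C)(C)C)[CH2:9][CH2:2][CH+:7]1`, how far along its path does the saddle point lie, and where does that stand among the steps of its class?

The bond to be made is C2-C9, which joins the two terminal carbons of the chain. No bond has to be broken outright. C2-C7 drops to a single bond, and C8-C9 drops to a single bond. C7-C4 is drawn as a single bond on both sides of the arrow.

The reactant `[CH2:2]=[CH:7][C+:4](OC)[C:8](=[CH2:9])C(C)(C)C` is an open-chain cation. Its five chain carbons run C2, C7, C4, C8, C9, and the formal positive charge stands on the middle one, C4. C4 carries a methoxy group through its oxygen. C7 carries one hydrogen and is doubly bonded to C2, a methylene end. C8 carries a tert-butyl group and is doubly bonded to C9, the other methylene end. The product `CO[C:4]1=[C:8](C(C)(C)C)[CH2:9][CH2:2][CH+:7]1` is a cation with a five-membered carbon ring. Its ring atoms run C4, C8, C9, C2, C7 and back to C4.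

The step drawn here, read from left to right, is a 4 pi electrocyclic ring closure of a pentadienyl cation.

Read along the arrow, the two ends of the chain meet, and C2-C9 closes the ring. Both of these carbons are methylene groups in the reactant and again in the product, and neither carries a substituent. The tert-butyl group stands on C8, the direct neighbour of C9. C7, the direct neighbour of C2, carries only its hydrogen. The methoxy group stays on C4, which stands between C7 and C8 in the ring and is bonded to neither atom of the new bond. The formal positive charge is drawn on C4 on the left of the arrow and on C7 on the right. In the drawn product, the ring's double bond lies between the carbon with the methoxy group and the carbon with the tert-butyl group.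

At B3LYP-D3(BJ)/def2-SVP in the gas phase: electronic energies, counted from the minimum at the reactant end of the path; a bond's progress is the share made of its change in Wiberg bond order between the path's two ends. The barrier comes to 13.1 kcal/mol, the reaction energy to -16.1 kcal/mol. At the saddle point C2-C9 measures 2.17 Å (bond order 0.40). The forming bond has come 37% of its way at the saddle point; the 55 steps of its class computed alike show a median of 29%, eight of ten between 20% and 44%: this step lies inside that span. Of these steps the half with a reaction energy of -19.9 kcal/mol or under has its saddle points at a median of 26%, the other half at 40%: in this class the bonds have come less far at the saddle points of the more downhill steps; this step is of the less downhill half. Three classes, computed alike and ordered by their median reaction energies, each with that median and, behind it, the median of how far the bonds have come at its saddle points: a Curtius rearrangement, 205 steps: -47.6 kcal/mol, 34%; this step's class, 55 steps: -19.9 kcal/mol, 29%; an ester pyrolysis (syn elimination of an acid from a carboxylic or carbonic ester), 68 steps: +9.2 kcal/mol, 53%. On a next step of this step's class allow for 15 points to either side of the class's median: eight of ten or more of its steps lie within that; less far the more downhill that next step is. At the more reliable ωB97M-V/def2-TZVP the median reaction energy for the Curtius rearrangement would be about -56 kcal/mol in place of -47.6 kcal/mol.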